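Look first at what is drawn: `O=C1CC[N+:5](=[CH2:9])[N-:3]1.CN(C)C(=O)[CH:1]=[CH2:6]>>CN(C)C(=O)[C@@H:1]1[CH2:9][N:5]2CCC(=O)[N:3]2[CH2:6]1`. Which groups sit on the reacting atoms? C1 of the alkene carries the dimethylcarbamoyl group, and C6 is an unsubstituted methylene end. Now make one change: the second alkene, `[CH2:6]=[CH:1]C(OC)OC`, has the dimethoxymethyl group on C1, and the dipole `[CH2:9]=[N+:5]1CCC(=O)[N-:3]1` stays as it was. Where does that change sit, then? It sits on an atom that gains a bond: C9-C1 forms at C1, and N3-C6 forms at the other end of the alkene.

What would you guess from the structures alone? The forecaster reasoned that conjugation of the amide carbonyl with the alkene should lower the energy of the alkene's empty orbital. It reasoned that the dipole would react most readily with such an electron-poor partner. The forecaster thought the saturated acetal carbon could offer no such conjugation. The forecaster argued that the dimethoxymethyl alkene would behave like an unactivated terminal olefin. The forecaster expected the dimethylcarbamoyl member to have the lower barrier, and it expected a gap between the two barriers.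

For energies, note that what follows is electronic energy at ωB97M-V/def2-TZVP on geometries from B3LYP-D3(BJ)/def2-SVP in the gas phase, with each barrier counted from the separated molecules, wherever nothing else is named. The blind forecast that the dimethylcarbamoyl member would have the lower barrier holds: the barrier in electronic energy above the separated molecules at ωB97M-V/def2-TZVP//B3LYP-D3(BJ)/def2-SVP in the gas phase for the dimethylcarbamoyl member, 2.8 kcal/mol, is lower than that for the dimethoxymethyl member, 8.7 kcal/mol. On the size of the gap, the blind forecast of 3.5 kcal/mol for the gap by which the dimethylcarbamoyl member would lie below the other, both barriers taken in electronic energy above the separated molecules at ωB97M-V/def2-TZVP//B3LYP-D3(BJ)/def2-SVP in the gas phase, came out 2.4 kcal/mol too small. In the calculation, the barrier in electronic energy above the separated molecules at ωB97M-V/def2-TZVP//B3LYP-D3(BJ)/def2-SVP in the gas phase of the dimethoxymethyl member lies 5.9 kcal/mol above that of the dimethylcarbamoyl member. Hold a second comparison beside it: the barrier in electronic energy above the separated molecules at B3LYP-D3(BJ)/def2-SVP in the gas phase for the dimethoxymethyl member, 2.9 kcal/mol, is higher than that for the dimethylcarbamoyl member, -2.1 kcal/mol.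

Now turn to the two transition states. By bond order is meant the Wiberg bond order in the IAO basis, by charge the IAO charge, at B3LYP-D3(BJ)/def2-SVP. How far along the path does each one stand? The transition state is early in both members. Which bond do you ask about at the changed carbon? That is C9-C1, with the charge on C9 beside it. Here the two members are about the same in the share of its change in bond order that C9-C1 has made and the charge on C9, all at the transition state. What of the bond at the other alkene carbon, N3-C6? The share of its change in bond order that N3-C6 has made at the transition state of the dimethoxymethyl member, 33%, is smaller than that at the transition state of the dimethylcarbamoyl member, 42%. Where does each step end? The reaction energy in electronic energy between the separate, relaxed molecules of the two sides at ωB97M-V/def2-TZVP//B3LYP-D3(BJ)/def2-SVP in the gas phase for the dimethylcarbamoyl member, -45.1 kcal/mol, and that for the dimethoxymethyl member, -45.9 kcal/mol, are about the same.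

The charges on the reacting atoms come next. On the nitrogen end of the dipole, the calculation has N3 with a charge of -0.26 e at the transition state of the dimethylcarbamoyl member and N3 with a charge of -0.28 e at the transition state of the dimethoxymethyl member. Take C1, which bears the group you changed: the charge on C1 at the transition state of the dimethylcarbamoyl member, -0.26 e, is more negative than that at the transition state of the dimethoxymethyl member, -0.20 e. Take C6 now: the charge on C6 at the transition state of the dimethoxymethyl member, -0.23 e, is more negative than that at the transition state of the dimethylcarbamoyl member, -0.19 e. Does the charge on C6 go along with the barrier in this pair?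

In this pair the lower barrier in electronic energy above the separated molecules at ωB97M-V/def2-TZVP//B3LYP-D3(BJ)/def2-SVP in the gas phase goes with the less negative charge on C6 at the transition state.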